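The bonds to be made and broken are read off the labelled atoms of this reaction: `[N-:3]=[N+:8]=[O:9].CC(=O)N(C)C[C:4]#[CH:6]>>CC(=O)N(C)C[c:4]1[n:3][n:8][o:9][cH:6]1`. The step drawn here, read from left to right, is a 1,3-dipolar cycloaddition of nitrous oxide to an alkyne.

Two bonds have to be made: O9-C6 and N3-C4. Nitrous oxide, `[N-:3]=[N+:8]=[O:9]`, is a three-atom chain with N3 at one end, O9 at the other and N8 in the middle. N3 carries the formal negative charge and N8 the formal positive charge, and the chain is drawn with two double bonds, one from N3 to N8 and one from N8 to O9. The alkyne, `[CH:6]#[C:4]CN(C)C(C)=O`, has a terminal triple bond between C4 and C6. C6 carries one hydrogen. C4 carries a methylene group that links it to the amide nitrogen, which also bears a methyl group and an acetyl group. The product, `CC(=O)N(C)C[c:4]1[cH:6][o:9][n:8][n:3]1`, is a neutral five-membered ring running C4, N3, N8, O9, C6 and back to C4. No atom leaves its partner in this step: the triple bond and both double bonds of the starting molecules are no longer drawn, and those three atom pairs remain as ring bonds. O9 is now bonded to the carbon with the hydrogen, and N3 to the carbon with the side chain.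

The energies are electronic, in the gas phase; the two levels differ in how the energy is computed, not in the structures: the geometries are those of B3LYP-D3(BJ)/def2-SVP; reaction energies are differences between the separate, relaxed molecules of the two sides. This step's reaction energy is -48.1 kcal/mol at B3LYP-D3(BJ)/def2-SVP and -42.3 kcal/mol at B3LYP-D3(BJ)/def2-TZVP: a shift of +5.8 kcal/mol. Over 119 counted steps of this class, the shift has a median of +5.8 kcal/mol, eight of ten from +5.3 kcal/mol to +6.3 kcal/mol; this step is among those counted and lies inside that span. As to a further step of the class, its reaction energy at B3LYP-D3(BJ)/def2-SVP plus 5.8 kcal/mol stands for the one at B3LYP-D3(BJ)/def2-TZVP, allowing 0.5 kcal/mol, that span's farthest reach from its median; such a margin covers the move from one level to the other and says nothing of the error left at the second. Worked on this step, -48.1 kcal/mol plus 5.8 kcal/mol makes -42.3 kcal/mol: the value at B3LYP-D3(BJ)/def2-TZVP, to the tenth; taken over unchanged, the value at B3LYP-D3(BJ)/def2-SVP would lie 5.8 kcal/mol from the one at B3LYP-D3(BJ)/def2-TZVP.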